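At the reactant end of the path stand two separate molecules, the nitrile sulfide `[S-][N+]#Cc1ccccc1` and the alkene `C=C(C)c1ccoc1`. The reaction as drawn is `c1ccc([C:8]#[N+:4][S-:7])cc1.C[C:9](c1ccoc1)=[CH2:3]>>C[C@@:9]1(c2ccoc2)[C:8](c2ccccc2)=[N:4][S:7][CH2:3]1`. The step drawn here, read from left to right, is a 1,3-dipolar cycloaddition of a nitrile sulfide to an alkene.

In the nitrile sulfide, C8 carries the phenyl ring and is joined by a triple bond to N4, and N4 is joined to the terminal S7. The formal positive charge sits on N4 and the formal negative charge on S7. In the alkene, C9 carries a methyl group and a furan ring, and C3 is a methylene end. Two bonds form: C8-C9 and S7-C3. The drawn double bond C9-C3 drops to a single bond, and C8-N4 is drawn triple on the left and double on the right. The product `C[C@:9]1(c2ccoc2)[CH2:3][S:7][N:4]=[C:8]1c1ccccc1` holds a five-membered ring. Read around, that ring runs C9, C8, N4, S7, C3. C8 keeps its phenyl ring, and C9 now bears four carbon neighbours: the methyl group, the furan ring, C8 and C3.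

Energies and bond orders come in from here on. Throughout, unless something else is named, barriers are counted from the complex of the two partners and given in electronic energy, in the gas phase, at B3LYP-D3(BJ)/def2-SVP. Here the bond orders are of Wiberg's kind, in the IAO basis. What distances separate C8 from C9 and S7 from C3 at the opening of the stretch? The point at 2% of the stretch of the path in which the bonds change has an electronic energy at B3LYP-D3(BJ)/def2-SVP in the gas phase of 8.1 kcal/mol above the complex of the two partners, with 2.79 Å for C8-C9 (bond order 0.03), 2.86 Å for S7-C3 (0.08).

The path runs in one stage. Where does the transition state lie? The transition state comes at 43% of the stretch of the path in which the bonds change.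

How high is that saddle point? The climb to it comes out as a 16.9 kcal/mol barrier above the complex of the two partners, in electronic energy at B3LYP-D3(BJ)/def2-SVP in the gas phase. Beside that figure stands an 18.7 kcal/mol barrier above the complex of the two partners, in electronic energy at ωB97M-V/def2-TZVP//B3LYP-D3(BJ)/def2-SVP in the gas phase.

Is this transition state early or late? Early or late is judged here by the bond orders: on average the two forming bonds have come 34% of their way at the transition state (early under 40%, late over 60%), which makes it early; the place on the way, in per cent of the stretch, is a second measure.

How long are C8-C9 and S7-C3 beyond the saddle point, and what bond orders do they carry? The point at 74% of the stretch of the path in which the bonds change has an electronic energy at B3LYP-D3(BJ)/def2-SVP in the gas phase of 4.0 kcal/mol above the complex of the two partners, with 1.90 Å for C8-C9 (bond order 0.69), 2.24 Å for S7-C3 (0.77).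

At 74% of that stretch the path is not yet at its end: the energy there lies 30.3 kcal/mol above the minimum at the product end of the path. The step has a -26.3 kcal/mol reaction energy between the minima at the two ends of the path, in electronic energy at B3LYP-D3(BJ)/def2-SVP in the gas phase. B3LYP-D3(BJ)/def2-SVP puts this step's reaction energy too high: on the same geometries ωB97M-V/def2-TZVP gives -37.3 kcal/mol.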